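`C[S:7][O:3][CH2:5][C:4]#[C:8]c1ccc(C#N)cc1`

The bonds to be made and broken, C8-S7 and C5-O3, can be read from the drawn reaction `C[S:7][O:3][CH2:5][C:4]#[C:8]c1ccc(C#N)cc1>>C[S@@:7](=[O:3])[C:8](c1ccc(C#N)cc1)=[C:4]=[CH2:5]`. The step drawn here, read from left to right, is a [2,3]-sigmatropic rearrangement of a propargylic sulfenate to an allenyl sulfoxide. The reactant is an open chain with a methyl group on S7. S7 is singly bonded to O3, O3 to the methylene carbon C5, and C5 to C4. C4 and C8 share a triple bond, and C8 carries a phenyl ring with a cyano group in the para position. In the product, the sulfoxide sulfur S7 bears the methyl group, O3 and C8, and it is drawn with a defined configuration. C8 also bears the cyanophenyl ring, C4 is the central carbon of the allene, and C5 is its terminal methylene carbon. C8-S7 is the new bond, and it joins the sulfur to the ring-bearing alkyne carbon. C5-O3 breaks, which leaves S7 as the only neighbour of O3. O3-S7 rises to a double bond, and C4-C5 rises to a double bond. C8-C4, triple in the reactant, is drawn double in the product. The reacting atoms S7, O3, C5, C4 and C8 form a ring of five atoms at the transition state. The geometries come from B3LYP-D3(BJ)/def2-SVP and stay the same at both levels; the energies are electronic, in the gas phase; a reaction energy is the difference between the reactant and the product, each at its lowest located minimum. From M06-2X/def2-TZVP to ωB97M-V/def2-TZVP this step's reaction energy goes from 0.8 kcal/mol to -2.7 kcal/mol; the shift is -3.5 kcal/mol; so the reaction energy changes sign with the level. Over 138 counted steps of this class, the shift has a median of -2.6 kcal/mol, eight of ten from -3.4 kcal/mol to -1.9 kcal/mol; this step, one of those counted, lies under that span. On a further step of the class, the estimate of the reaction energy at ωB97M-V/def2-TZVP is the value at M06-2X/def2-TZVP less 2.6 kcal/mol, allowing 0.8 kcal/mol, as far as that span reaches from the median; the margin is on the shift between the two levels alone, not on how accurate either level is. On this step: 0.8 kcal/mol less 2.6 kcal/mol gives -1.8 kcal/mol; at ωB97M-V/def2-TZVP the calculation gives -2.7 kcal/mol, 0.9 kcal/mol away, outside the margin; the rule aside, 3.5 kcal/mol separates the value at M06-2X/def2-TZVP from the value at ωB97M-V/def2-TZVP.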